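In `FC(F)(F)[C:1]#[N+:2][S-:7].C/[N:3]=[CH:8]/CC(F)(F)F>>C[N:3]1[C:1](C(F)(F)F)=[N:2][S:7][C@@H:8]1CC(F)(F)F` two bonds have to form, C1-N3 and S7-C8. No bond breaks outright. N3-C8 drops to a single bond, and C1-N2 drops to a double bond.

The step drawn here, read from left to right, is a 1,3-dipolar cycloaddition of a nitrile sulfide to an imine.

Partner A is `FC(F)(F)[C:1]#[N+:2][S-:7]`, which bears C1, N2 and S7, and partner B is `C/[N:3]=[CH:8]/CC(F)(F)F`, which bears N3 and C8. In partner A, C1 carries the trifluoromethyl group and S7 stands at the open end of the chain. In partner B, N3 carries a methyl group, and C8 carries a hydrogen and a methylene group with a trifluoromethyl group on it. C1 has to meet N3, and S7 has to meet C8. Closing both new bonds gives a five-membered ring.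

Several questions are open now. Do the two new bonds grow at one pace? Which partner supplies electrons? What does it cost to bring the partners into shape?

How long are the new bonds at the saddle point? The optimised structure has lengths of 2.01 Å for C1-N3 and 3.29 Å for S7-C8 at the transition state. For comparison, the path ends with a C1-N3 distance of 1.38 Å at the product end of the path and an S7-C8 distance of 1.87 Å.

Which of the two has come further? The bond orders are of Wiberg's kind, in the IAO basis and the charges are IAO charges, at B3LYP-D3(BJ)/def2-SVP. At the transition state, C1-N3 is further along than S7-C8, with a C1-N3 bond order of 0.32 at the transition state and an S7-C8 bond order of 0.09. As a share of the whole path, C1-N3 has covered 26% of the way to its product bond order, and S7-C8 has covered 9% of the way to its product bond order.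

What of the two bonds that lose order? The same structure has a C1-N2 bond order of 2.16 and an N3-C8 bond order of 1.80.

Where, then, does this point lie between the two ends? Taking the new bonds as a pair, the two forming bonds have made 18% of their change in bond order on average, and the saddle point is early.

Which way do electrons travel on the way there? Partner B has given up 0.19 e of charge at the transition state, and partner A has taken up 0.19 e of charge at the transition state. N3, the atom that meets C1, carries a charge of -0.26 e on N3 at the reactant end of the path and a charge of -0.18 e on N3 at the transition state. S7 in partner A carries a charge of -0.04 e on S7 at the reactant end of the path and a charge of -0.10 e on S7 at the transition state.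

Now the energies. Unless something else is named, an energy here is an enthalpy at ωB97M-V/def2-TZVP on geometries from B3LYP-D3(BJ)/def2-SVP in the gas phase, and a barrier is counted from the separated molecules.

What does the bending cost? Partner A takes 10.0 kcal/mol of electronic energy to distort partner A into its transition-state shape at B3LYP-D3(BJ)/def2-SVP in the gas phase. Partner B takes 1.2 kcal/mol of electronic energy to distort partner B into its transition-state shape at B3LYP-D3(BJ)/def2-SVP in the gas phase. Set against these stands an electronic interaction energy of -16.9 kcal/mol between the two distorted partners at the transition state at B3LYP-D3(BJ)/def2-SVP in the gas phase.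

How high is the barrier? The calculation gives a barrier in enthalpy above the separated molecules at ωB97M-V/def2-TZVP//B3LYP-D3(BJ)/def2-SVP in the gas phase that comes to -0.2 kcal/mol. Beside it stands a barrier in enthalpy above the complex of the two partners at ωB97M-V/def2-TZVP//B3LYP-D3(BJ)/def2-SVP in the gas phase that comes to 5.4 kcal/mol. The minus sign means that the saddle point lies below the separated molecules, which first bind to a complex 5.6 kcal/mol below them.

Where does the step end? The ring closes with a reaction energy in enthalpy between the separate, relaxed molecules of the two sides at ωB97M-V/def2-TZVP//B3LYP-D3(BJ)/def2-SVP in the gas phase that comes to -52.4 kcal/mol.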